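What the forecaster had in front of it was a drawing and a question: the structures, the bonds that change, the level, the medium and what was asked. It had no number from the calculation, neither an energy nor a length nor a bond order.

The reaction on the page is `Fc1cccc([C:9]#[N+:7][O-:5])c1.CO[C:3]#[C:8]C>>CO[c:3]1[c:9](-c2cccc(F)c2)[n:7][o:5][c:8]1C`.

The step drawn here, read from left to right, is a 1,3-dipolar cycloaddition of a nitrile oxide to an alkyne.

Partner A is `[O-:5][N+:7]#[C:9]c1cccc(F)c1`, which bears O5, N7 and C9, and partner B is `C[C:8]#[C:3]OC`, which bears C3 and C8.

Reading the labels as one reads any scheme, C3 carries the methoxy group, C8 carries the methyl group and C9 carries the fluorophenyl ring. The fluorine stands meta to C9 on that ring. C9-C3 is one new bond and O5-C8 is the other. The product ring has five atoms: C3, C9, N7, O5 and C8.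

From these structures the forecaster reasoned that the methoxy group on C3 should make the alkyne electron-rich and push nucleophilic character onto C8. It reasoned that C9 should be the electrophilic end of the dipole and O5 the nucleophilic end. The forecaster judged the pairing of C9 with C3 and of O5 with C8 to be the electronically less natural one. That mismatch should cost some extra barrier against the opposite orientation, and the forecaster argued that the fluorophenyl ring should help slightly by lowering the frontier orbital of the dipole. The forecaster thought the meta fluorine a weak remote perturbation.

For the geometry the forecaster reasoned that the mismatch should mute the lead of the carbon-carbon bond. It expected the two forming bonds to be fairly similar in progress, with C9-C3 still a little the shorter. The forecaster expected a strongly exothermic step that builds a new ring from a triple bond and a dipole. It concluded that the transition state should come early, with long forming bonds and an alkyne only modestly bent.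

Now to the calculation, and first to the height of the climb, the number a chemist planning this addition asks for. Here the level is ωB97X-D/def2-TZVP//B3LYP-D3(BJ)/def2-SVP in the gas phase, energies are told in electronic energy and a barrier is measured from the separated molecules, save where something else is named. Across the methods tried, with the saddle point and the minima on both sides kept as optimised at B3LYP-D3(BJ)/def2-SVP, the barrier in electronic energy above the separated molecules in the gas phase comes to 11.3 kcal/mol at B3LYP-D3(BJ)/def2-SVP, 17.3 kcal/mol at M06-2X/6-311+G(d,p), 15.1 kcal/mol at M06-2X/6-31G(d), 17.1 kcal/mol at ωB97X-D/6-311+G(d,p) and 18.9 kcal/mol at ωB97X-D/def2-TZVP. The blind forecast of 15.0 kcal/mol for the barrier in electronic energy above the separated molecules at ωB97X-D/def2-TZVP//B3LYP-D3(BJ)/def2-SVP in the gas phase proved 3.9 kcal/mol too low.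

For the step as a whole, the calculation arrives at a reaction energy that comes to -85.6 kcal/mol in electronic energy between the separate, relaxed molecules of the two sides at ωB97X-D/def2-TZVP//B3LYP-D3(BJ)/def2-SVP in the gas phase.

Back at the saddle point, the next question is what each partner pays to get there. The electronic distortion energy of partner B at B3LYP-D3(BJ)/def2-SVP in the gas phase, 9.3 kcal/mol, is smaller than that of partner A, 17.0 kcal/mol. Against those costs stands an electronic interaction energy of -14.9 kcal/mol between the two distorted partners at the transition state at B3LYP-D3(BJ)/def2-SVP in the gas phase.

Now the two bonds a chemist draws with the arrows. The optimised structure has C9-C3 at 2.25 Å at the transition state. The forecast of 2.22 Å for C9-C3 proved 0.03 Å too short, which counts as a hit. The finished ring has C9-C3 at 1.44 Å at the product end of the path.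

On the oxygen side the saddle point has O5-C8 at 2.37 Å at the transition state. As for this second distance, the forecast of 2.35 Å for O5-C8 proved 0.02 Å too short, which counts as a hit. For comparison, the closed ring carries O5-C8 at 1.36 Å at the product end of the path.

Distances are one way to look at the saddle point, and bond orders are another. The charges are IAO charges and the bond orders are of Wiberg's kind, in the IAO basis, at B3LYP-D3(BJ)/def2-SVP. The saddle point has C9-C3 with a bond order of 0.25 at the transition state and O5-C8 with a bond order of 0.18. Among the bonds already present, the structure shows N7-O5 with a bond order of 1.44, C9-N7 with a bond order of 2.08 and C3-C8 with a bond order of 2.44. Between the partners, the calculation places a net charge of -0.01 e on partner A at the transition state and a net charge of 0.01 e on partner B at the transition state.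

Along the path the bonds change in one stage. That leaves the question of how far the new bonds have come. C9-C3 stands at 21% of its change in bond order at the transition state, and O5-C8 stands at 16% of its change in bond order. The two forming bonds have made 19% of their change in bond order on average. As for the position of the saddle point along the path, the blind forecast that the transition state would be early holds: the transition state is early.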